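`C[OH:5].[H]/[N:7]=[CH:6]\[N:9]=[N:2]\[H]`

Let us draw the ring on the board and walk round it: H5, O5, N7, C6, N9, N2, and back to H5. Six atoms, and every bond that changes lies on this ring. The two partners are methanol, `C[OH:5]`, and the chain `[H]/[N:7]=[CH:6]\[N:9]=[N:2]\[H]`; what comes out is `C[O:5][NH:7]/[CH:6]=[N:9]\[NH2:2]`.

We read the changes off the drawings. In methanol, O5 carries H5 and a methyl group. In the chain, N7 is doubly bonded to C6, C6 is singly bonded to N9, and N9 is doubly bonded to N2. In the product, the former H5 sits on N2 and the methoxy oxygen sits on N7. So N2-H5 forms, N7-O5 forms, and O5-H5 breaks. Inside the chain the double bonds shift along: N7-C6 drops to a single bond, C6-N9 rises to a double bond, N2-N9 drops to a single bond. The methyl group stays on O5 throughout and takes no part in the ring.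

What do we want to know? How do the hydrogen's two bonds, the old one to O5 and the new one to N2, relate to each other along the path? Where does the transition state lie? How high is the barrier? And where do the atoms stand at the two ends of the stretch in which the bonds change?

Two conventions go in the corner of the board, to be kept for the rest of the walk: bond orders are Wiberg bond orders in the IAO basis, and energies are given in electronic energy at B3LYP-D3(BJ)/def2-SVP in the gas phase, unless something else is named, and a barrier is counted from the complex of the two partners.

We begin at the reactant end and look at the hydrogen and at the gap between oxygen and N7. There, 1% into the stretch of the path in which the bonds change, the electronic energy at B3LYP-D3(BJ)/def2-SVP in the gas phase stands at 12.7 kcal/mol above the complex of the two partners; N2-H5 is 1.72 Å long (bond order 0.14), N7-O5 is 2.31 Å long (0.06), O5-H5 is 0.98 Å long (0.74).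

Next we watch the hydrogen on its way across the ring. It has a bond to give up and a bond to make, and we ask how these two changes are timed. The calculation finds that along the path N2-H5 and O5-H5 change together.

Now for the top of the path. On the question of its place, the transition state lies at 41% of the stretch of the path in which the bonds change. Looking at the hydrogen's new bond and the bond from oxygen to nitrogen there, we note that at the transition state, N2-H5 is further along than N7-O5.

How high is that top? For the path we are following, the computed profile has a barrier in electronic energy above the complex of the two partners at B3LYP-D3(BJ)/def2-SVP in the gas phase that comes to 36.6 kcal/mol. Beside it we write the second value, obtained on the same geometries, which is a barrier in electronic energy above the complex of the two partners at ωB97M-V/def2-TZVP//B3LYP-D3(BJ)/def2-SVP in the gas phase that comes to 47.0 kcal/mol.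

What remains is the product end of the stretch. The things to look at are the same three as at the start: the hydrogen's bond to N2, its old bond to O5, and the contact of O5 with N7. At that end, 97% into the stretch of the path in which the bonds change, the electronic energy at B3LYP-D3(BJ)/def2-SVP in the gas phase stands at 22.2 kcal/mol above the complex of the two partners; N2-H5 is 1.03 Å long (bond order 0.83), N7-O5 is 1.57 Å long (0.88), O5-H5 is 1.79 Å long (0.07).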